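Start with what sits around the reacting atoms in `C[C:3]1(C)[CH:2]=[C:8](c2cccc(F)c2)[CH:5]=[CH:6][S:4]1`. C3 is the saturated ring carbon: it carries two methyl groups, and its ring neighbours are S4 and C2. Sulfur bears no substituent and is bonded to C3 and C6 by single bonds. C2, C5 and C6 each bear one hydrogen. C8 carries a phenyl ring with a fluorine at its meta position, and C2 links C8 to C3. What does the step do to these atoms? Here it is as drawn: `C[C:3]1(C)[CH:2]=[C:8](c2cccc(F)c2)[CH:5]=[CH:6][S:4]1>>C[C:3](C)=[CH:2]/[C:8](c1cccc(F)c1)=[CH:5]\[CH:6]=[S:4]`. The step drawn here, read from left to right, is a six-electron ring opening of a 2H-thiopyran, in which the bond from sulfur to the saturated ring carbon breaks, to an open-chain thiocarbonyl compound with a cis middle double bond.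

You need the double bonds of the reactant to follow the changes. Where are they? The six-membered ring holds two, C2-C8 and C5-C6, and C8-C5 links them as a single bond. Which bond is lost? S4-C3 breaks, and the ring is open. What becomes of the two double bonds? C2-C8 drops to a single bond, and C5-C6 drops to a single bond as well. Three new double bonds appear: C3-C2 rises to a double bond, C8-C5 rises to a double bond, and S4-C6 rises to a double bond. The product, `C[C:3](C)=[CH:2]/[C:8](=[CH:5]\[CH:6]=[S:4])c1cccc(F)c1`, is a chain with S4 at one end, bonded to C6 alone, and at the other end C3, a double-bonded carbon bearing the two methyl groups.

In this class one molecule passes through the saddle point; its barriers here are measured from the reactant at its lowest located minimum, at B3LYP-D3(BJ)/def2-SVP, on that level's own geometries and harmonic frequencies, the gas ideal at 1 atm, 298.15 K. To the electronic barrier are added the changes in zero-point energy and thermal enthalpy and the entropy term, which is minus the temperature times the change in entropy. This step's barrier goes from 21.4 kcal/mol in electronic energy to 19.9 kcal/mol in free energy: by -1.5 kcal/mol. The entropy term alone comes to -0.2 kcal/mol: a single molecule keeps its translation and nearly all its rotation on the way to the saddle point. -1.6 kcal/mol is the median correction over 53 of the class's steps, and -2.2 kcal/mol to -1.4 kcal/mol holds four in five of them; the step told here lies inside that range. A margin of 0.6 kcal/mol around the electronic barrier less 1.6 kcal/mol took in at least four in five of these steps: keep it for a further step. For this step the median correction gives 19.8 kcal/mol, the computed barrier 19.9 kcal/mol: a gap of 0.1 kcal/mol, inside the margin. With the geometries unchanged, a better level, ωB97M-V/def2-TZVP, gives this step an electronic barrier of 29.9 kcal/mol.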